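In `CC(C)(C)OC[C:8]#[CH:3].C[S:2][OH:1]>>CC(C)(C)OC/[CH:8]=[CH:3]/[S@:2](C)=[O:1]`, the first molecule is a tert-butyl ether that ends in an alkyne. The alkyne carbon C3 stands at the end of the chain and bears one hydrogen and no carbon substituent. Its triple-bond partner C8 bears a methylene group, and the oxygen on that methylene group carries the tert-butyl group. The second molecule is methanesulfenic acid: its sulfur S2 bears a methyl group and is singly bonded to O1, and O1 bears the hydrogen H1. In the step as drawn, the O1-H1 bond breaks and H1 goes to C8, where the C8-H1 bond forms, while S2 attaches to C3 in the new C3-S2 bond. The product is a sulfoxide with a new alkene unit: C8-C3 drops from a triple to a double bond, C8 now bears the former H1 beside the methylene group, and C3 bears the sulfur beside its own hydrogen. O1, now without hydrogen, is drawn doubly bonded to S2, which is a stereogenic centre. The numbers of 30 reactions of our own computing, each, as drawn, a syn addition of a sulfenic acid to an alkyne over five centres, giving the vinyl sulfoxide, stand together on a card (a summary in numbers, counted over reactions of one class) of this reaction's class; without exception they pair a terminal alkyne with methanesulfenic acid or another sulfenic acid; where a reaction has more than one path, the card counts the one that forms the new stereogenic double bond in the (E) form; in all they have 6 to 12 non-hydrogen atoms. Measured from the separated molecules, every barrier here is an electronic energy at ωB97M-V/def2-TZVP//B3LYP-D3(BJ)/def2-SVP in the gas phase. The card's barriers: median 14.8 kcal/mol; eight in ten from 10.9 kcal/mol to 16.9 kcal/mol. Estimating each member by the median of all the others gives a mean absolute error of 1.7 kcal/mol, and 60% of the members come out within two kcal/mol. This reaction's own estimate, made without it, is 14.9 kcal/mol. Calculated, this reaction's barrier is 12.8 kcal/mol. This reaction's barrier falls inside the span of eight of ten of the card's barriers. The estimate is 2.1 kcal/mol too high; this miss is about as large as the card's mean error, 1.7 kcal/mol. At the saddle point, C8-H1 spans 1.43 Å to 1.56 Å over the card's middle eight tenths, is estimated at 1.46 Å and calculated at 1.45 Å; C3-S2 spans 2.31 Å to 2.37 Å over the card's middle eight tenths, is estimated at 2.34 Å and calculated at 2.32 Å; O1-H1 spans 1.10 Å to 1.17 Å over the card's middle eight tenths, is estimated at 1.16 Å and calculated at 1.16 Å.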